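Two bonds have to be made in `C1CC1[C:9]#[N+:5][O-:1].O=C/[CH:8]=[CH:7]/Cl>>O=C[C@H:8]1[O:1][N:5]=[C:9](C2CC2)[C@@H:7]1Cl`: a new bond C9-C7 and a new bond O1-C8. Two drawn multiple bonds give way to them: C9-N5 drops to a double bond, and C7-C8 drops to a single bond. Nothing on the drawing breaks outright.

The left-hand partner is a nitrile oxide, a chain of C9, N5 and O1, drawn with a triple bond between C9 and N5, a positive charge on N5, a negative charge on O1 and a cyclopropyl group on C9. The other partner is an alkene in which C8 carries the formyl group and C7 carries the chlorine, the two groups drawn trans to each other. The ends of the chain meet the ends of the alkene: C9 takes C7, the carbon with the chlorine, and O1 takes C8, the carbon with the formyl group.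

The formal charges are gone from the product as drawn, where N5 is neutral and doubly bonded to C9, and O1 is a ring oxygen between N5 and C8. The new ring has five atoms, read around as O1, N5, C9, C7 and C8, and C7 and C8 are drawn as stereocentres. The cyclopropyl group, the formyl group and the chlorine remain substituents on C9, C8 and C7. At the saddle point the reacting atoms form a ring of five atoms, and the carbonyl of the formyl group is s-cis to the reacting C7-C8 double bond. How high is the barrier to this ring closure?

Each number in a solvent rests on single points at the gas-phase geometries, in electronic energy at B3LYP-D3(BJ)/def2-SVP, and is set against the gas phase; the barrier is counted from the complex of the two partners; up to 0.5 kcal/mol counts as about the same. For this step the calculation gives a barrier of 14.2 kcal/mol in the gas phase. For acetonitrile, the conductor-like model lowers the barrier by 0.1 kcal/mol; SMD lowers it by 0.1 kcal/mol: both count as about the same as in the gas phase. For toluene, the conductor-like model lowers the barrier by 0.1 kcal/mol; SMD raises it by 0.3 kcal/mol: both count as about the same as in the gas phase. Acetonitrile and toluene leave the barrier about where the other does, 0.0 kcal/mol apart, both in the conductor-like model. Charges are IAO charges. The labelled atoms are O1, N5 and C9 of the chain and C7 and C8 of the alkene, and at them C9-C7 forms, O1-C8 forms, C9-N5 drops to a double bond and C7-C8 drops to a single bond. The labelled atoms bear 0.11 e less charge, whatever its sign, at the transition state than at the reactant end of the path. Of every 100 steps computed alike whose labelled atoms bear over 0.10 e less charge, signs aside, at the transition state, acetonitrile in the conductor-like model lowers the barrier in 31, leaves it about the same in 36 and raises it in 33: this step is one of the 36 with about the same barrier; in SMD acetonitrile leaves this step's barrier about the same.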